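What do the drawn structures give away before any energy is asked for? The diene `[CH2:1]=[CH:4][C:10](=[CH2:5])Cl` carries a chlorine on C10, an inner carbon of its four-carbon chain; C1 and C5 are its two methylene ends. Its partner `C[N:7](C)/[CH:9]=[CH:8]/C=O` has a dimethylamino group on C9, through N7, and an aldehyde group on C8. With labels the step reads `Cl[C:10]([CH:4]=[CH2:1])=[CH2:5].C[N:7](C)/[CH:9]=[CH:8]/C=O>>C[N:7](C)[C@@H:9]1[CH2:5][C:10](Cl)=[CH:4][CH2:1][C@H:8]1C=O`.

Which bonds have to change? C1-C8 forms and C5-C9 forms, and a six-membered carbon ring closes. C4-C10 rises to a double bond. C1-C4 drops to a single bond, and so do C10-C5 and C8-C9. In the product `C[N:7](C)[C@@H:9]1[CH2:5][C:10](Cl)=[CH:4][CH2:1][C@H:8]1C=O` the amino group and the aldehyde group stand on neighbouring ring carbons, and the chlorine stays on C10 at the new double bond. The saddle point that was located is the exo one, with the diene s-cis.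

How high is the barrier? A sceptic asks back: which kind of energy, counted from where, at what level, in what medium? The convention has to come ahead of any figure: unless something else is named, an energy here is an electronic energy at ωB97M-V/def2-TZVP on geometries from B3LYP-D3(BJ)/def2-SVP in the gas phase, and a barrier is counted from the separated molecules. On those terms the saddle point stands for a 23.3 kcal/mol barrier in electronic energy above the separated molecules at ωB97M-V/def2-TZVP//B3LYP-D3(BJ)/def2-SVP in the gas phase.

What happens to that figure if the geometries are kept and only the level is changed? The answer is a row of values: keeping the structures of the saddle point and of the minima on both sides as B3LYP-D3(BJ)/def2-SVP gave them, the barrier in electronic energy above the separated molecules in the gas phase is 16.6 kcal/mol at B3LYP-D3(BJ)/def2-SVP, 19.9 kcal/mol at M06-2X/6-311+G(d,p), 18.2 kcal/mol at PBE0-D3(BJ)/def2-TZVP, 24.6 kcal/mol at ωB97X-D/def2-TZVP and 23.3 kcal/mol at ωB97M-V/def2-TZVP.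

How do these stand against the level that supplied the geometries? For one functional, in electronic energy in the gas phase, the change from B3LYP-D3(BJ)/def2-SVP to PBE0-D3(BJ)/def2-TZVP//B3LYP-D3(BJ)/def2-SVP raises the barrier, counted from the separated molecules, by 1.6 kcal/mol. For the next, in electronic energy in the gas phase, the change from B3LYP-D3(BJ)/def2-SVP to M06-2X/6-311+G(d,p)//B3LYP-D3(BJ)/def2-SVP raises the barrier, counted from the separated molecules, by 3.3 kcal/mol. For a third, in electronic energy in the gas phase, the change from B3LYP-D3(BJ)/def2-SVP to ωB97X-D/def2-TZVP//B3LYP-D3(BJ)/def2-SVP raises the barrier, counted from the separated molecules, by 7.9 kcal/mol.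

What does a surrounding medium do to the same saddle point? For toluene, going from the gas phase to a conductor-like polarizable continuum model of toluene at B3LYP-D3(BJ)/def2-SVP, in electronic energy, raises the barrier, counted from the separated molecules, by 1.9 kcal/mol. With the other model of that solvent, going from the gas phase to the SMD (solvation model based on density) continuum model of toluene at B3LYP-D3(BJ)/def2-SVP, in electronic energy, raises the barrier, counted from the separated molecules, by 2.2 kcal/mol. For acetonitrile, going from the gas phase to a conductor-like polarizable continuum model of acetonitrile at B3LYP-D3(BJ)/def2-SVP, in electronic energy, raises the barrier, counted from the separated molecules, by 3.6 kcal/mol. And with its second model, going from the gas phase to the SMD (solvation model based on density) continuum model of acetonitrile at B3LYP-D3(BJ)/def2-SVP, in electronic energy, raises the barrier, counted from the separated molecules, by 3.2 kcal/mol.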